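In `C[c:5]1[n:9]o[c:4](N)[cH:1]1>>C[C:5]1=[CH:1][C:4]2(N)O[N:9]12` the bond to be made is C4-N9, and the bonds to be reworked are C4-C1, C5-C1 and C5-N9.

The class of this step gathers steps that start from one molecule, drawn from two public data sets and recomputed at one level, in each of which, as here, a carbon-nitrogen bond forms, an aromatic carbon-carbon bond becomes a double bond, an aromatic carbon-carbon bond becomes a single bond, an aromatic carbon-nitrogen bond becomes a single bond, an aromatic carbon-oxygen bond becomes a single bond and an aromatic nitrogen-oxygen bond becomes a single bond. The sorting looks at the changing bonds and at which of them share an atom, at nothing beyond in the molecule; the members hold up to 10 non-hydrogen atoms.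

The starting molecule, `C[c:5]1[cH:1][c:4](N)o[n:9]1`, is an isoxazole: a five-membered ring of C4, C1, C5, N9 and one oxygen, with the oxygen joined to both N9 and C4. The ring is drawn with double bonds at C4-C1 and C5-N9. The amino group stands on C4, the methyl group stands on C5, C1 carries the one ring hydrogen, and N9 carries no substituent. The two atoms of the new bond are the oxygen's neighbours in the ring, and C4-N9 forms across it. In the same step, C4-C1 drops to a single bond, C5-N9 drops to a single bond and C5-C1 rises to a double bond. The product, `C[C:5]1=[CH:1][C:4]2(N)O[N:9]12`, is an isomer of the starting molecule with two rings that share C4 and N9: a three-membered ring of C4, N9 and the oxygen, and a four-membered ring of C4, C1, C5 and N9. C4 now bears the amino group, the oxygen, C1 and N9. N9 now bears C4, C5 and the oxygen. C5 bears the methyl group and is doubly bonded to C1, which carries its hydrogen.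

The two barriers are taken from the minimum at the reactant end of the path; one level serves throughout, B3LYP-D3(BJ)/def2-SVP, for geometries and harmonic frequencies too; free energies are for an ideal gas at 1 atm, 298.15 K; in this class one molecule passes through the saddle point. A free energy of activation holds more than the electronic barrier: the changes in zero-point energy and thermal enthalpy, and the entropy change times minus the temperature. This step has an electronic barrier of 80.4 kcal/mol; in free energy it stands at 77.8 kcal/mol: a correction of -2.6 kcal/mol. Four in five of 32 counted steps of the class show a correction from -4.0 kcal/mol to -2.4 kcal/mol, median -3.5 kcal/mol; this step's correction lies inside that range. To estimate a further step of this class, take 3.5 kcal/mol off its electronic barrier and expect to be within 1.1 kcal/mol, as for at least four in five counted steps. Applied here the rule yields 76.9 kcal/mol, the calculation 77.8 kcal/mol; that leaves 0.9 kcal/mol, which is inside the margin.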